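Seeing `C[C:5]1=[CH:8]CC[CH:2]=[CH:4]1.NC(=O)[CH:7]=[CH2:3]>>C[C:5]1=[CH:4][C@H:2]2CC[C@@H:8]1[C@H:7](C(N)=O)[CH2:3]2`, a forecaster would first look for the parts that must meet: a ring diene running from C8 through C5 and C4 to C2, and the double bond C7-C3 of the second molecule. As drawn, from left to right, this step is a Diels-Alder reaction. Partner A is `C[C:5]1=[CH:8]CC[CH:2]=[CH:4]1`, which bears C2, C4, C5 and C8, and partner B is `[CH2:3]=[CH:7]C(N)=O`, which bears C3 and C7. The drawing gives more: C5 carries the methyl group, C7 carries the carbamoyl group, and C3 is a methylene end. Two bonds form, C8-C7 and C2-C3. How unequal would those two bonds be at the saddle point?

The forecaster reasoned that the carbamoyl group would spread the charge developing on C7. It reasoned that C8-C7 would therefore lag at the transition state. It argued that C2-C3 would be further along, since that bond joined two unsubstituted carbons. It expected a clearly unequal pair of lengths, with C8-C7 the longer.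

What about the height of the barrier? The forecaster assumed that a cyclic diene held planar would pay little conformational cost. It judged the carbamoyl group a moderate activator. From those two points the forecaster inferred a value for the barrier. And the place of the saddle point along the path? The forecaster pictured both forming bonds as still long and the diene geometry as little changed. It concluded that the transition state would be early.

Each of these questions needs a number of its own, and the geometry comes first, where a ruler can settle the matter. The optimised structure has C8-C7 measuring 2.41 Å at the transition state. The forecast of 2.45 Å for C8-C7 is 0.04 Å longer than the calculated value and counts as a hit. And the second forming bond? Here the saddle point has C2-C3 measuring 2.14 Å. The forecast of 2.16 Å for C2-C3 is 0.02 Å longer than the calculated value and counts as a hit.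

A length means little without a yardstick. What do the finished bonds measure? Those yardsticks are C8-C7 measuring 1.57 Å at the product end of the path and C2-C3 measuring 1.55 Å.

Lengths alone leave a question open: how much bond is present at the saddle point? Charges are IAO charges and bond orders are Wiberg bond orders in the IAO basis, at B3LYP-D3(BJ)/def2-SVP. The saddle point shows C8-C7 with a bond order of 0.28 at the transition state and C2-C3 with a bond order of 0.41. Counted as progress, C8-C7 stands at 29% of its change in bond order, and C2-C3 stands at 41% of its change in bond order. On average the two forming bonds stand at 35% of their change in bond order. Where does that put the saddle point along the path? The blind forecast that the transition state would be early holds: the saddle point is early.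

How many stages does the path pass through? Along the path the bonds change in one stage.

Which pairing of frontier orbitals lies closer? The two orbitals to inspect are the HOMO of partner A at -5.7 eV at B3LYP-D3(BJ)/def2-SVP and the LUMO of partner B at -1.0 eV at B3LYP-D3(BJ)/def2-SVP. Across both pairings, the gap from the HOMO of partner B to the LUMO of partner A at B3LYP-D3(BJ)/def2-SVP, 6.3 eV, is larger than the gap from the HOMO of partner A to the LUMO of partner B at B3LYP-D3(BJ)/def2-SVP, 4.7 eV. Does charge cross between the partners at the saddle point? Partner A has given up 0.11 e of charge at the transition state, and partner B has taken up 0.11 e of charge at the transition state.

Only now can the energy be asked about. Here the level is ωB97M-V/def2-TZVP//B3LYP-D3(BJ)/def2-SVP in the gas phase, energies are told in electronic energy and a barrier is measured from the separated molecules, save where something else is named. What does it cost to bend the two molecules into their saddle-point shapes, and what comes back once they interact? The 21.1 kcal/mol of electronic energy to distort partner A, the 9.4 kcal/mol of electronic energy to distort partner B and the electronic interaction energy of -19.1 kcal/mol between them add up to the barrier of 11.4 kcal/mol in electronic energy above the separated molecules at B3LYP-D3(BJ)/def2-SVP in the gas phase. Between the two partners, the electronic distortion energy of partner B at B3LYP-D3(BJ)/def2-SVP in the gas phase, 9.4 kcal/mol, is smaller than that of partner A, 21.1 kcal/mol.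

What separates the two sides of the step? The step as a whole carries a -39.7 kcal/mol reaction energy at ωB97M-V/def2-TZVP//B3LYP-D3(BJ)/def2-SVP in the gas phase, in electronic energy, between the separate, relaxed molecules of the two sides.

That leaves the climb itself, where the calculation gives a barrier of 18.8 kcal/mol at ωB97M-V/def2-TZVP//B3LYP-D3(BJ)/def2-SVP in the gas phase, in electronic energy, above the separated molecules. The blind forecast of 20.0 kcal/mol for the barrier in electronic energy above the separated molecules at ωB97M-V/def2-TZVP//B3LYP-D3(BJ)/def2-SVP in the gas phase lies 1.2 kcal/mol over the calculated value and counts as a hit. The path computed for this step runs through the exo saddle point, though the endo one is lower in energy.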